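I start with the drawing: `C1CCC([C:9](=[CH2:7])[CH2:6][O:4][C:5]#[N:3])C1>>C1CCC([C:9]([CH2:7][N:3]=[C:5]=[O:4])=[CH2:6])C1`. I read the left side atom by atom. C9 carries a cyclopentyl ring, and that ring stays untouched on both sides. C9 also carries a terminal methylene, C7, through a double bond. Its other neighbour is the methylene C6, which is bonded to O4. O4 bears the cyano group, C5 and N3. On the right side, N3 is bonded to C7, and C6 is the terminal methylene.

As drawn, from left to right, this step is a [3,3]-sigmatropic rearrangement of an allylic cyanate or thiocyanate to an isocyanate or isothiocyanate.

Now I commit to the bond changes. N3-C7 forms. O4-C6 breaks. C9-C7 drops to a single bond. C6-C9 rises to a double bond. C5-O4 rises to a double bond. The triple bond N3-C5 becomes a double bond. I walk the chain: N3, C5, O4, C6, C9, C7. That makes six atoms, and the new bond joins the two ends, so the reacting atoms form a ring.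

How high is the barrier of this step? Which number do I mean when I say "the barrier"? How far does that number move with the kind of energy? Does it move with the starting point of the count?

I fix the convention now: barriers are counted from the reactant at its lowest located minimum; unless something else is named they are given in electronic energy, in the gas phase, at ωB97M-V/def2-TZVP//B3LYP-D3(BJ)/def2-SVP. The calculation gives a 19.4 kcal/mol barrier at ωB97M-V/def2-TZVP//B3LYP-D3(BJ)/def2-SVP in the gas phase, in electronic energy, above the reactant at its lowest located minimum.

I take the kinds of energy one at a time. Adding the zero-point term brings an 18.0 kcal/mol barrier at ωB97M-V/def2-TZVP//B3LYP-D3(BJ)/def2-SVP in the gas phase, in electronic energy with zero-point energy, above the reactant at its lowest located minimum.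

The enthalpy of activation is the heat content of the saddle point minus that of the reactant, with vibrational and thermal energy counted in. For enthalpy I write down a 17.7 kcal/mol barrier at ωB97M-V/def2-TZVP//B3LYP-D3(BJ)/def2-SVP in the gas phase, in enthalpy, above the reactant at its lowest located minimum. At B3LYP-D3(BJ)/def2-SVP in the gas phase, enthalpy in place of electronic energy lowers the barrier, counted from the reactant at its lowest located minimum, by 1.7 kcal/mol.

Free energy is next, and the calculation has an 18.4 kcal/mol barrier at ωB97M-V/def2-TZVP//B3LYP-D3(BJ)/def2-SVP in the gas phase, in free energy (harmonic, 1 atm), above the reactant at its lowest located minimum. At B3LYP-D3(BJ)/def2-SVP in the gas phase, free energy (harmonic, 1 atm) in place of electronic energy moves the barrier, counted from the reactant at its lowest located minimum, by 1.0 kcal/mol, which counts as about the same.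

Then I turn to the low modes. Treating them after Grimme yields an 18.2 kcal/mol barrier at ωB97M-V/def2-TZVP//B3LYP-D3(BJ)/def2-SVP in the gas phase, in free energy (low modes after Grimme, 1 atm), above the reactant at its lowest located minimum.

I change the standard state next. The harmonic treatment now has an 18.4 kcal/mol barrier at ωB97M-V/def2-TZVP//B3LYP-D3(BJ)/def2-SVP in the gas phase, in free energy (harmonic, 1 M), above the reactant at its lowest located minimum. The treatment after Grimme has an 18.2 kcal/mol barrier at ωB97M-V/def2-TZVP//B3LYP-D3(BJ)/def2-SVP in the gas phase, in free energy (low modes after Grimme, 1 M), above the reactant at its lowest located minimum.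

Now the starting point of the count. One molecule goes in, so I have two partners nowhere in this step. The other zero I can use is the minimum at the reactant end of the path. I go back to electronic energy for it. The saddle point then has a 19.4 kcal/mol barrier at ωB97M-V/def2-TZVP//B3LYP-D3(BJ)/def2-SVP in the gas phase, in electronic energy, above the minimum at the reactant end of the path.

Where does the step lead?

The step has a -30.5 kcal/mol reaction energy at B3LYP-D3(BJ)/def2-SVP in the gas phase, in electronic energy, between the minima at the two ends of the path.

The step also has a -26.5 kcal/mol reaction energy at ωB97M-V/def2-TZVP//B3LYP-D3(BJ)/def2-SVP in the gas phase, in electronic energy, between the minima at the two ends of the path.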